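Which bonds change when methanol meets this aldehyde, and what barrier does the step have?

The alcohol `[CH3:3][OH:9]` has a methyl carbon, C3, bonded to a hydroxyl oxygen, O9. C3 carries H3 among its three hydrogens, and O9 carries H9. The second molecule, `COC(C[CH:4]=[O:5])OC`, is an aldehyde: its carbonyl carbon C4 is double-bonded to O5 and carries one hydrogen and a methylene group. That methylene group is bonded to an acetal carbon, which bears two methoxy groups and one hydrogen. Neither molecule has a ring, and neither has a formal charge. The reaction as drawn is `[CH3:3][OH:9].COC(C[CH:4]=[O:5])OC>>[CH2:3]=[O:9].COC(C[CH2:4][OH:5])OC`. As drawn, from left to right, this step is an uncatalysed transfer of two hydrogens from an alcohol to a carbonyl group.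

The atoms that change their bonds are C3, O9, C4 and O5, with H3 and H9 passing between them. H3 passes from carbon to carbon: H3-C3 breaks and H3-C4 forms. H9 passes from oxygen to oxygen: O9-H9 breaks and H9-O5 forms. C3-O9 rises to a double bond, and C4-O5 drops to a single bond. Two bonds form and two break, and two more change their order. The methylene group, the acetal carbon and both methoxy groups stand outside these changes. The new molecules are formaldehyde, `[CH2:3]=[O:9]`, in which C3 bears two hydrogens, and the alcohol `COC(C[CH2:4][OH:5])OC`, in which C4 has gained H3 and O5 now bears the former H9.

Electronic energies in the gas phase, barriers from the separated molecules; both levels on geometries from B3LYP-D3(BJ)/def2-SVP. This step's barrier is 23.7 kcal/mol at B3LYP/def2-SVP and 18.5 kcal/mol at B3LYP-D3(BJ)/def2-SVP: it moves by -5.2 kcal/mol. Among the 123 steps of its class computed alike the median move is -4.9 kcal/mol; between -6.3 kcal/mol and -3.9 kcal/mol lie eight of ten: this step lies inside that span. What to allow for on a next step of this class computed alike: 1.4 kcal/mol around the barrier at B3LYP/def2-SVP with the class's median added, as in eight of ten or more of these steps. For this step the sum is 18.8 kcal/mol and the barrier at B3LYP-D3(BJ)/def2-SVP 18.5 kcal/mol: 0.3 kcal/mol apart, within the allowance; taken as it is, the barrier at B3LYP/def2-SVP misses that at B3LYP-D3(BJ)/def2-SVP by 5.2 kcal/mol; this step is one of the 123 steps counted. This step's barrier is better taken from ωB97M-V/def2-TZVP, which on the same geometries gives 28.8 kcal/mol.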